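What does this ketone turn into, and what margin do I keep on a further step of its kind?

In `C[C@@H:5]1[C:7](=[O:9])[CH2:8][CH:6]=[C:4]1c1ccccc1F>>C/[CH:5]=[C:4](/c1ccccc1F)[CH:6]=[CH2:8].[C-:7]#[O+:9]`, the carbonyl carbon C7 is double-bonded to O9 and has two ring neighbours: C5, which carries a methyl group and one hydrogen, and C8, which carries two hydrogens. C4, bonded to C5, bears a phenyl ring with fluorine at an ortho position, and C6 carries one hydrogen.

The step drawn here, read from left to right, is a cheletropic loss of carbon monoxide from a cyclic ketone to a diene.

The reactant is a five-membered cyclic ketone with one carbon-carbon double bond in its ring. That double bond joins C4 and C6, and C6 is bonded to C8. The bonds C5-C7 and C8-C7 break, and C7 and O9 leave as carbon monoxide, drawn with a triple bond, a formal negative charge on C7 and a formal positive charge on O9. No atoms that were apart become bonded on the product side. In the remaining chain, C5-C4 rises to a double bond, C6-C8 rises to a double bond, and C4-C6 drops to a single bond. The diene runs C5, C4, C6, C8, with C8 as its methylene end. C5, a stereocentre on the left, is an alkene carbon on the right, and the drawing fixes the geometry at C5-C4.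

All energies are electronic energies in the gas phase; reaction energies are differences between the separate, relaxed molecules of the two sides; the geometries come from B3LYP-D3(BJ)/def2-SVP and stay the same at both levels.

From B3LYP-D3(BJ)/def2-SVP to ωB97M-V/def2-TZVP this step's reaction energy goes from 32.5 kcal/mol to 27.3 kcal/mol: a shift of -5.2 kcal/mol.

Among the 454 steps counted for this class, the shift has its median at -4.6 kcal/mol; -6.5 kcal/mol to -3.4 kcal/mol holds eight of ten; this step, one of those counted, lies inside that span.

For a further step of this class, take 4.6 kcal/mol off the value at B3LYP-D3(BJ)/def2-SVP, and the result estimates that step's reaction energy at ωB97M-V/def2-TZVP, allowing 1.9 kcal/mol, that span's farthest reach from its median; such a margin covers the move from one level to the other and says nothing of the error left at the second.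

Worked on this step, 32.5 kcal/mol less 4.6 kcal/mol makes 27.9 kcal/mol; the calculation at ωB97M-V/def2-TZVP has 27.3 kcal/mol; the two values lie 0.6 kcal/mol apart, inside the margin.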